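How high is the barrier of this step, and from where is it counted?

Let us start with the drawing: `C[C:8](C)=[CH:5][CH:6]=[O:2].C1C[CH:9]=[CH:3]1>>C[C:8]1(C)[CH:5]=[CH:6][O:2][C@H:9]2CC[C@@H:3]12`. C8 carries two methyl groups and is double-bonded to C5, C5 is joined to C6, and C6 is double-bonded to O2. C3 and C9 are the two alkene carbons of a four-membered ring. C8-C3 forms and O2-C9 forms. C5-C6 rises to a double bond, C8-C5 drops to a single bond, C6-O2 drops to a single bond and C3-C9 drops to a single bond. The product holds a new six-membered ring fused to the four-membered ring. As drawn, from left to right, this step is a hetero-Diels-Alder reaction of a heterodiene with an alkene.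

Before any number, one would weigh two things. The forecaster reasoned that the two methyl groups on C8 would make the C8-C3 bond costly to form. It reasoned that the four-membered ring would make its double bond a willing partner. The forecaster concluded that the cost at C8 would outweigh that help. The forecaster reasoned that trading two pi bonds for two sigma bonds should release energy. It expected the lost carbonyl pi bond and the new quaternary carbon at C8 to trim that release.

Now we need a convention: unless something else is named, barriers are counted from the separated molecules and given in electronic energy, in the gas phase, at ωB97M-V/def2-TZVP//B3LYP-D3(BJ)/def2-SVP. The calculation finds a 23.0 kcal/mol barrier at ωB97M-V/def2-TZVP//B3LYP-D3(BJ)/def2-SVP in the gas phase, in electronic energy, above the separated molecules. The blind forecast of 27.0 kcal/mol for the barrier in electronic energy above the separated molecules at ωB97M-V/def2-TZVP//B3LYP-D3(BJ)/def2-SVP in the gas phase was 4.0 kcal/mol too high.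

Next, take the starting point of the count. The two partners can also form a complex, and from that minimum the climb comes to a 26.7 kcal/mol barrier at ωB97M-V/def2-TZVP//B3LYP-D3(BJ)/def2-SVP in the gas phase, in electronic energy, above the complex of the two partners. Counted from the complex of the two partners the barrier in electronic energy at B3LYP-D3(BJ)/def2-SVP in the gas phase is 4.8 kcal/mol higher than counted from the separated molecules. One caution: in a basis of this size each partner borrows the other's basis functions once the two are close, which lowers the complex and the transition state by a few kcal/mol against the separated molecules (basis-set superposition).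

Now turn to the level of theory, with the structures left as they stand. On the geometries optimised at B3LYP-D3(BJ)/def2-SVP, the saddle point's and those of the minima on both sides, the barrier in electronic energy above the separated molecules in the gas phase comes to 18.2 kcal/mol at B3LYP-D3(BJ)/def2-SVP, 16.8 kcal/mol at PBE0-D3(BJ)/def2-SVP, 21.8 kcal/mol at ωB97X-D/def2-SVP, 24.8 kcal/mol at ωB97X-D/def2-TZVP and 23.0 kcal/mol at ωB97M-V/def2-TZVP. Taken one at a time, set against B3LYP-D3(BJ)/def2-SVP, PBE0-D3(BJ)/def2-SVP//B3LYP-D3(BJ)/def2-SVP lowers the barrier, counted from the separated molecules, by 1.4 kcal/mol; both barriers are in electronic energy in the gas phase. Next, set against B3LYP-D3(BJ)/def2-SVP, ωB97X-D/def2-SVP//B3LYP-D3(BJ)/def2-SVP raises the barrier, counted from the separated molecules, by 3.6 kcal/mol; both barriers are in electronic energy in the gas phase. Then, set against B3LYP-D3(BJ)/def2-SVP, ωB97X-D/def2-TZVP//B3LYP-D3(BJ)/def2-SVP raises the barrier, counted from the separated molecules, by 6.6 kcal/mol; both barriers are in electronic energy in the gas phase.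

Solvent comes last. Here, going from the gas phase to a conductor-like polarizable continuum model of toluene at B3LYP-D3(BJ)/def2-SVP, in electronic energy, moves the barrier, counted from the separated molecules, by 0.6 kcal/mol: the two values count as about the same. Next, going from the gas phase to the SMD (solvation model based on density) continuum model of toluene at B3LYP-D3(BJ)/def2-SVP, in electronic energy, raises the barrier, counted from the separated molecules, by 1.9 kcal/mol. Turning to acetonitrile, going from the gas phase to a conductor-like polarizable continuum model of acetonitrile at B3LYP-D3(BJ)/def2-SVP, in electronic energy, raises the barrier, counted from the separated molecules, by 1.1 kcal/mol. Then, going from the gas phase to the SMD (solvation model based on density) continuum model of acetonitrile at B3LYP-D3(BJ)/def2-SVP, in electronic energy, raises the barrier, counted from the separated molecules, by 1.8 kcal/mol.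

Finally, we can see where the step leads. The step has a reaction energy of -30.4 kcal/mol at ωB97M-V/def2-TZVP//B3LYP-D3(BJ)/def2-SVP in the gas phase, in electronic energy, between the minima at the two ends of the path. Its path also carries a reaction energy of -27.5 kcal/mol at B3LYP-D3(BJ)/def2-SVP in the gas phase, in electronic energy, between the minima at the two ends of the path. The step also shows a reaction energy of -34.1 kcal/mol at ωB97M-V/def2-TZVP//B3LYP-D3(BJ)/def2-SVP in the gas phase, in electronic energy, between the separate, relaxed molecules of the two sides. The blind forecast of -22.0 kcal/mol for the reaction energy in electronic energy between the separate, relaxed molecules of the two sides at ωB97M-V/def2-TZVP//B3LYP-D3(BJ)/def2-SVP in the gas phase was 12.1 kcal/mol too high.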